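The bonds to be made and broken in `C[C:5]1(O)C[C:4]1(NN)[OH:8].[CH2:1]=[CH2:9]>>C[C:5](O)(C[C:4](NN)=[O:8])[CH2:9][CH3:1]` are four: C1-H8 and C5-C9 form, and O8-H8 and C5-C4 break. Its class: steps of two public data sets, computed anew, in which bonds between the same elements form, break and change their order in the same pattern. One reactant, `C[C:5]1(O)C[C:4]1([OH:8])NN`, is a cyclopropane. Its three ring atoms are C4, C5 and a methylene carbon that carries no other group. C4 and C5 are directly bonded to each other, and each of them bears a hydroxyl group. The second substituent at C5 is a methyl group. The second substituent at C4 is a hydrazinyl group, attached through nitrogen, and the hydroxyl group on C4 is the one made up of O8 and H8. The other reactant, `[CH2:1]=[CH2:9]`, is ethylene: C1 and C9 are its two methylene ends, joined by a double bond, and neither carbon bears anything but hydrogen. In the step, the three-membered ring opens at C5-C4, the bond between the two substituted ring carbons, and the unsubstituted methylene carbon stays bonded to both of them. H8 passes from O8 to C1, and C5 gains C9 as a new neighbour. C4-O8 rises to a double bond, and C9-C1 drops to a single bond. At the saddle point the reacting atoms form a ring of six atoms: C1, H8, O8, C4, C5 and C9. The product, `[CH3:1][CH2:9][C:5](C)(O)C[C:4](=[O:8])NN`, is an open chain: C4 is now a carbonyl carbon that keeps its hydrazinyl group, and C5 bears a new ethyl group, whose terminal methyl carbon C1 holds the former H8.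

Barriers from the separated molecules, in electronic energy, in the gas phase, on geometries optimised at B3LYP-D3(BJ)/def2-SVP. The barrier of this step: 39.4 kcal/mol at M06-2X/def2-TZVP; 41.0 kcal/mol at ωB97M-V/def2-TZVP; the move, +1.6 kcal/mol. The class's own record, 68 steps computed alike: a median move of -0.3 kcal/mol, eight of ten from -1.1 kcal/mol to +1.4 kcal/mol: this step lies over the upper end of that span. A small median move, -0.3 kcal/mol: what counts on a next step of this class computed alike is the allowance, 1.7 kcal/mol around the barrier at M06-2X/def2-TZVP with the median added: it held in eight of ten or more of these steps. For this step the sum is 39.1 kcal/mol and the barrier at ωB97M-V/def2-TZVP 41.0 kcal/mol: 1.9 kcal/mol apart, outside the allowance; without the median added the miss is 1.6 kcal/mol; this step is itself among the 68 steps counted.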